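`C1CC1/[N:8]=[CH:5]/[CH:7]=[N+:3]=[N-:2]`

The reactant carries a cyclopropyl group on the imine nitrogen N8 and one hydrogen on each of the chain carbons C5 and C7, with the diazo group attached at C7: `C1CC1/[N:8]=[CH:5]/[CH:7]=[N+:3]=[N-:2]>>C1CC1[n:8]1[n:2][n:3][cH:7][cH:5]1`. As drawn, from left to right, this step is a ring closure of an alpha-diazoimine to a 1,2,3-triazole. As drawn, N8 is doubly bonded to C5 and C5 is singly bonded to C7. Within the diazo group, N3 bears a formal positive charge and the terminal N2 a formal negative charge. The atoms N8, C5, C7, N3 and N2 make up an open chain with N8 and N2 at its two ends. N8-N2 forms and closes a five-membered ring. N8-C5 and C7-N3 drop to single bonds, and C5-C7 gains double-bond character. In the product, N8 bears the cyclopropyl group and two ring bonds, while N2 and N3 carry no formal charge. Barriers from the reactant at its lowest located minimum, in electronic energy, in the gas phase, on geometries optimised at B3LYP-D3(BJ)/def2-SVP. +1.2 kcal/mol: by so much this step's barrier moves from B3LYP-D3(BJ)/def2-SVP, 8.3 kcal/mol, to B3LYP-D3(BJ)/def2-TZVP, 9.5 kcal/mol. Eight of ten of the 80 steps of its class computed alike show a move between +0.5 kcal/mol and +1.3 kcal/mol, with a median of +1.0 kcal/mol: this step lies inside that span. A next step of this class computed alike: its barrier at B3LYP-D3(BJ)/def2-SVP plus the class's median, give or take 0.5 kcal/mol, is what to expect at B3LYP-D3(BJ)/def2-TZVP: it held in eight of ten or more of these steps. Left as it stands, this step's 8.3 kcal/mol at B3LYP-D3(BJ)/def2-SVP lies 1.2 kcal/mol from its barrier at B3LYP-D3(BJ)/def2-TZVP; the class's median added gives a sum of 9.3 kcal/mol, 0.2 kcal/mol away: within the allowance. This step is one of the 80 steps counted.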